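The problem as set: take `C[CH2:8][CH2:6][N:2]=[O:5]>>C[CH2:8][N+:2]([O-:5])=[CH2:6]`. How high is the barrier above the reactant, and which of the two bonds, C6-C8 or C8-N2, is further along at the transition state?

The energies are electronic energies at B3LYP-D3/TZVP in the gas phase, each side as the set optimised it: the energies and the saddle point come from the RGD1 data set, which assigned the saddle point to this reaction with a trained classifier and reports no path followed from it at a DFT level. Ours are the bond orders (Wiberg, IAO basis) and the IAO charges, at B3LYP-D3(BJ)/def2-SVP on the set's geometries.

I read the structures. In the reactant C8 is bonded to C6, and C6 carries the nitroso nitrogen N2. In the product C8 is bonded to N2. So C6-C8 breaks and C8-N2 forms. The ethyl group changes its neighbour. The reacting atoms C6, N2 and C8 form a ring of three atoms at the transition state. I commit to that shape.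

Now the height. The forecaster reasoned that a neutral shift of an alkyl group to a neighbouring atom has poor orbital overlap. It reasoned that a strong carbon-carbon single bond would have to be largely broken before the new bond to nitrogen gives much back. The product was expected to lie close in energy to the reactant, so thermodynamics should give no help. A very high barrier was expected.

And the geometry. Both partial bonds should be long, the forecaster thought. The forming bond was expected to be the shorter one, since the forecaster judged bonds to nitrogen intrinsically shorter and the two sides nearly balanced.

I turn to the computed energies. The calculation finds a 53.2 kcal/mol barrier above the reactant. On the height: the blind forecast of 80.0 kcal/mol for the barrier was 26.8 kcal/mol too high. Beside it stands a reaction energy of -4.7 kcal/mol. For the way back I note a reverse barrier of 57.9 kcal/mol above the product.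

The three-atom ring has 2.06 Å for C8-N2 and 2.23 Å for C6-C8 at the transition state. The forecast of 2.02 Å for C8-N2 was 0.04 Å too short, which counts as a hit. For the breaking bond, the forecast of 2.15 Å for C6-C8 was 0.08 Å too short, which counts as a hit.

How far has each bond come? In bond order, C8-N2 has made 36% of its change in bond order, and C6-C8 has made 63% of its change in bond order.

The answer: a barrier of 53.2 kcal/mol above the reactant at B3LYP-D3/TZVP; C6-C8 further along than C8-N2 at the transition state.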